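In `[H]/N=[CH:5]\[C:9](=C)[C:2](C)=[O:8]>>[H]/N=[CH:5]\[O:8][C:2](C)=[C:9]=C`, C5-O8 has to be made and C9-C5 has to be broken. In this step a carbon-oxygen bond forms, a carbon-carbon bond breaks, a carbon-carbon single bond becomes a double bond and a carbon-oxygen double bond becomes a single bond; the steps of its class, steps that start from one molecule, taken from two public data sets and computed anew, all share this pattern of bonds between the same elements. In the steps of one class the same bonds change and the same ones share an atom; the members have at most 10 non-hydrogen atoms.

The reactant is an open-chain molecule without formal charges, and it holds both a ketone and an imine. Its centre is C9, which bears no hydrogen and carries three groups: a terminal methylene joined by a double bond, the imine carbon C5 and the carbonyl carbon C2. C5 bears one hydrogen and a double bond to a nitrogen, and that nitrogen bears a hydrogen of its own. C2 bears a methyl group and its double bond to O8. At the saddle point, the reacting atoms C5, O8, C2 and C9 form a ring of four atoms. C9-C5 breaks, and the new C5-O8 bond gives C5 an oxygen in place of C9. C2-C9 rises to a double bond, and C2-O8 drops to a single bond. The product is an allene: C9 now holds two double bonds, one to C2 and one to the methylene carbon. O8 links C2, which keeps its methyl group, to C5, which now bears oxygen, hydrogen and the imine nitrogen.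

In this class one molecule passes through the saddle point; level, geometries and harmonic frequencies: B3LYP-D3(BJ)/def2-SVP, gas phase; both barriers count from the minimum at the reactant end of the path. The energy that vibrations keep at absolute zero, the zero-point energy, differs between starting point and saddle point: that difference is added to the electronic barrier. This step has an electronic barrier of 69.2 kcal/mol; with zero-point energy it stands at 66.6 kcal/mol: a correction of -2.6 kcal/mol. Counted over 244 of the class's steps, the correction has a median of -2.4 kcal/mol; the middle four fifths reach from -3.3 kcal/mol to -1.3 kcal/mol; the step told here lies inside that range. To estimate a further step of this class, take 2.4 kcal/mol off its electronic barrier and expect to be within 1.1 kcal/mol, as for at least four in five counted steps. For this step the median correction gives 66.8 kcal/mol, the computed barrier 66.6 kcal/mol: a gap of 0.2 kcal/mol, inside the margin.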